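Both reactions start from the same dipole, `C/[N+:3]([CH2-:1])=[CH:4]/[C:5](C)=O`, in which C4 bears an acetyl group, C1 is a bare methylene end and N3 carries a methyl group. N3 holds the formal positive charge and C1 the formal negative one. The alkene partner of this dipole is `CO/[CH:7]=[CH:9]/C` in the methoxy member and `C/[CH:9]=[CH:7]/C(F)(F)F` in the trifluoromethyl member. Each alkene has a methyl group on C9, and only the group on C7 differs. The reactions as drawn are `C/[N+:3]([CH2-:1])=[CH:4]/[C:5](C)=O.CO/[CH:7]=[CH:9]/C>>CO[C@@H:7]1[CH2:1][N:3](C)[C@@H:4]([C:5](C)=O)[C@H:9]1C` and `C/[N+:3]([CH2-:1])=[CH:4]/[C:5](C)=O.C/[CH:9]=[CH:7]/C(F)(F)F>>C[N:3]1[CH2:1][C@@H:7](C(F)(F)F)[C@H:9](C)[C@@H:4]1[C:5](C)=O`. In both, C1-C7 and C4-C9 form, and C9-C7 and N3-C4 drop to single bonds. The one change therefore sits on C7, an atom that gains a bond. The product of the methoxy member, `CO[C@@H]1CN(C)[C@@H](C(C)=O)[C@H]1C`, is a five-membered ring, and the trifluoromethyl member closes a ring of the same size.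

The forecaster reasoned that the dipole would act as the nucleophilic partner and donate into the empty orbital of the alkene. The forecaster thought that a trifluoromethyl group would pull this orbital down sharply and make its alkene the better acceptor. The forecaster thought that a methoxy group would raise both frontier orbitals and leave a poor acceptor. The forecaster expected the trifluoromethyl member to have the lower barrier. The forecaster also reasoned that this regiochemistry would not be the most favourable one for such an acceptor, and it concluded that some of the electronic advantage would be spent there.

Unless the sentence names something else, read every energy as electronic energy at ωB97M-V/def2-TZVP on geometries from B3LYP-D3(BJ)/def2-SVP in the gas phase and every barrier as measured from the separated molecules. The blind forecast that the trifluoromethyl member would have the lower barrier holds: the barrier in electronic energy above the separated molecules at ωB97M-V/def2-TZVP//B3LYP-D3(BJ)/def2-SVP in the gas phase for the trifluoromethyl member, 3.3 kcal/mol, is lower than that for the methoxy member, 10.2 kcal/mol. On the size of the difference, the blind forecast of 3.0 kcal/mol for the gap by which the trifluoromethyl member would lie below the other, both barriers taken in electronic energy above the separated molecules at ωB97M-V/def2-TZVP//B3LYP-D3(BJ)/def2-SVP in the gas phase, came out 3.9 kcal/mol too small. Between the two members, the barrier in electronic energy above the separated molecules at ωB97M-V/def2-TZVP//B3LYP-D3(BJ)/def2-SVP in the gas phase of the trifluoromethyl member lies 6.9 kcal/mol below that of the methoxy member.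

Now the two transition states, taken bond by bond. Bond orders are Wiberg bond orders in the IAO basis, at B3LYP-D3(BJ)/def2-SVP. The transition state is early in both members. The varied group stands on C7. The bond to ask about next is C1-C7, the new bond at that very atom. The share of its change in bond order that C1-C7 has made at the transition state of the methoxy member, 44%, is larger than that at the transition state of the trifluoromethyl member, 37%. The other new bond, C4-C9, joins the neighbouring alkene carbon to the acetyl-bearing end of the dipole. The two members are about the same in the mean share of their change in bond order that the two forming bonds have made and the share of its change in bond order that C4-C9 has made, all at the transition state. Within the methoxy member the two new bonds can also be set against each other. At the transition state of the methoxy member, C4-C9 is less advanced than C1-C7. How evenly the two new bonds change comes next. The synchronicity at the transition state of the trifluoromethyl member, 0.81, is larger than that at the transition state of the methoxy member, 0.69.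

The step ends at the ring of each product. The reaction energy in electronic energy between the separate, relaxed molecules of the two sides at ωB97M-V/def2-TZVP//B3LYP-D3(BJ)/def2-SVP in the gas phase for the methoxy member, -52.6 kcal/mol, is higher than that for the trifluoromethyl member, -57.2 kcal/mol. Last of all, returning to the barriers, the barrier in electronic energy above the separated molecules at B3LYP-D3(BJ)/def2-SVP in the gas phase for the trifluoromethyl member, -2.4 kcal/mol, is lower than that for the methoxy member, 5.0 kcal/mol.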